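Notes on this step, for later use. The forecaster had the drawn structures, the bonds that change, the level and the medium; the energies, distances and charges of the calculation stayed hidden from it. The step as drawn: `[CH2:8]=[O+:9][O-:7].CC(C)[C:3](C)=[CH2:5]>>CC(C)[C@@:3]1(C)[CH2:8][O:9][O:7][CH2:5]1`. As drawn, from left to right, this step is a 1,3-dipolar cycloaddition of a carbonyl oxide to an alkene. Partner A is `[CH2:8]=[O+:9][O-:7]`, which bears O7, C8 and O9, and partner B is `[CH2:5]=[C:3](C)C(C)C`, which bears C3 and C5.

Reading the drawing first. O7 is the terminal oxygen and carries the formal negative charge, O9 carries the formal positive charge, and C8 is a methylene end double-bonded to O9. In partner B, C5 is a methylene end and C3 carries a methyl group and an isopropyl group. Two bonds form, C8-C3 and O7-C5. C8-O9 and C3-C5 are double in the drawing, and each drops to a single bond. The product is a five-membered ring with two adjacent oxygens. C3 ends up with four carbon neighbours.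

The forecaster reasoned that additions of this dipole would be facile. It expected a real free-energy price from the complex onward because the partners would lose freedom on the way to an ordered transition state. The forecaster argued that a reactive dipole and a strongly exothermic ring closure should place the transition state early. It pictured both forming bonds as still long at that point. The forecaster reasoned that small O7 would bond readily to the open methylene carbon C5. It expected C8-C3 to trail O7-C5 and to stay the longer of the two because C3 was already carrying two groups.

Now the energy. Barriers are counted from the complex of the two partners; unless something else is named they are given in free energy (harmonic, 1 atm), in the gas phase, at ωB97M-V/def2-TZVP//B3LYP-D3(BJ)/def2-SVP. The ring closure as a whole comes to a -55.2 kcal/mol reaction energy in free energy (harmonic, 1 atm) between the minima at the two ends of the path at ωB97M-V/def2-TZVP//B3LYP-D3(BJ)/def2-SVP in the gas phase. For the climb itself, on the geometries optimised at B3LYP-D3(BJ)/def2-SVP, the saddle point's and those of the minima on both sides, the barrier in free energy (harmonic, 1 atm) above the complex of the two partners in the gas phase comes to 7.8 kcal/mol at B3LYP-D3(BJ)/def2-SVP, 8.9 kcal/mol at B3LYP-D3(BJ)/def2-TZVP, 9.1 kcal/mol at M06-2X/6-31G(d), 9.4 kcal/mol at ωB97X-D/def2-SVP and 9.6 kcal/mol at ωB97M-V/def2-TZVP. The blind forecast of 12.0 kcal/mol for the barrier in free energy (harmonic, 1 atm) above the complex of the two partners at ωB97M-V/def2-TZVP//B3LYP-D3(BJ)/def2-SVP in the gas phase came out 2.4 kcal/mol too high.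

Next the geometry, starting with the carbon-carbon contact. The optimised structure has C8-C3 at 2.43 Å at the transition state. The forecast of 2.45 Å for C8-C3 came out 0.02 Å too long, which counts as a hit. The oxygen-carbon contact comes next. Here the structure shows O7-C5 at 2.39 Å. The forecast of 2.05 Å for O7-C5 came out 0.34 Å too short. For scale, the ring closes with C8-C3 at 1.55 Å at the product end of the path and O7-C5 at 1.42 Å.

Now the electrons. Charges are IAO charges and bond orders are Wiberg bond orders in the IAO basis, at B3LYP-D3(BJ)/def2-SVP. On the orbital side, partner A has the LUMO of partner A at -2.6 eV at B3LYP-D3(BJ)/def2-SVP, and partner B has the HOMO of partner B at -6.7 eV at B3LYP-D3(BJ)/def2-SVP. The gap from the HOMO of partner A to the LUMO of partner B at B3LYP-D3(BJ)/def2-SVP, 7.2 eV, is larger than the gap from the HOMO of partner B to the LUMO of partner A at B3LYP-D3(BJ)/def2-SVP, 4.1 eV. In charge, partner B has given up 0.08 e of charge at the transition state, and partner A has taken up 0.08 e of charge at the transition state. C5 carries -0.33 e on C5 at the reactant end of the path, then -0.23 e on C5 at the transition state.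

How far have the bonds come? The saddle point carries C8-C3 with a bond order of 0.22 and O7-C5 with a bond order of 0.20. The drawn double bonds appear as C8-O9 with a bond order of 1.42 and C3-C5 with a bond order of 1.67. The path has a single stage. In terms of progress, C8-C3 stands at 21% of its change in bond order at the transition state, and O7-C5 stands at 20% of its change in bond order. C8-C3 and O7-C5 are about equally far along at the transition state, with a synchronicity of 0.97 at the transition state. The two forming bonds have made 21% of their change in bond order on average at the transition state. The blind forecast that the transition state would be early holds: the saddle point is early.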